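`CC(C)(C)[C:2]([CH:6]=[CH2:3])=[CH2:8].O=[N+]([O-])[CH:5]=[CH2:1]`

I start with the ring in which the bonds change. At the saddle point the reacting atoms form a ring of six: C1, C5, C3, C6, C2, C8. I write the whole step down as `CC(C)(C)[C:2]([CH:6]=[CH2:3])=[CH2:8].O=[N+]([O-])[CH:5]=[CH2:1]>>CC(C)(C)[C:2]1=[CH:6][CH2:3][C@@H:5]([N+](=O)[O-])[CH2:1][CH2:8]1`.

I read the diene `CC(C)(C)[C:2]([CH:6]=[CH2:3])=[CH2:8]`. C3 and C8 are its two methylene ends. C6 and C2 sit between them. C2 carries the tert-butyl group. Then the partner `O=[N+]([O-])[CH:5]=[CH2:1]`. C5 bears the nitro group, and C1 is its methylene end.

Now the bonds. C3-C5 forms. C8-C1 forms. That makes two new bonds. C3-C6 drops to a single bond, and C2-C8 drops to a single bond. C5-C1 drops to a single bond as well. C6-C2 rises to a double bond. The product is `CC(C)(C)[C:2]1=[CH:6][CH2:3][C@@H:5]([N+](=O)[O-])[CH2:1][CH2:8]1`, a cyclohexene with the nitro group on C5 and the tert-butyl group on C2. The approach is exo.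

The bookkeeping is done. What is open? How high is the barrier? How much energy does the step give back? And how much does the answer depend on the level that I ask?

I fix my convention now: energies are given in electronic energy at B3LYP-D3(BJ)/def2-SVP in the gas phase, unless something else is named, and a barrier is counted from the separated molecules. This level is also the one at which the saddle point and the minima on both sides were optimised. Every other level is a single point on those geometries.

At the geometry's own level the calculation finds a barrier in electronic energy above the separated molecules at B3LYP-D3(BJ)/def2-SVP in the gas phase that comes to 4.9 kcal/mol. The same level yields a reaction energy of -54.4 kcal/mol in electronic energy between the separate, relaxed molecules of the two sides at B3LYP-D3(BJ)/def2-SVP in the gas phase.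

I turn to the next name on my list. What I get is a barrier in electronic energy above the separated molecules at B3LYP/def2-SVP//B3LYP-D3(BJ)/def2-SVP in the gas phase that comes to 13.8 kcal/mol. Between these two names, at B3LYP-D3(BJ)/def2-SVP, in electronic energy, the D3(BJ) dispersion term lowers the barrier, counted from the separated molecules, by 8.9 kcal/mol. The reaction energy comes with it as a reaction energy of -47.6 kcal/mol in electronic energy between the separate, relaxed molecules of the two sides at B3LYP/def2-SVP//B3LYP-D3(BJ)/def2-SVP in the gas phase.

Next I go through the three levels with the other basis set, one by one.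

The first of them returns a barrier in electronic energy above the separated molecules at M06-2X/def2-TZVP//B3LYP-D3(BJ)/def2-SVP in the gas phase that comes to 11.5 kcal/mol. For the shift, set against B3LYP-D3(BJ)/def2-SVP, M06-2X/def2-TZVP//B3LYP-D3(BJ)/def2-SVP raises the barrier, counted from the separated molecules, by 6.5 kcal/mol, both in electronic energy in the gas phase. I note beside it a reaction energy of -52.5 kcal/mol in electronic energy between the separate, relaxed molecules of the two sides at M06-2X/def2-TZVP//B3LYP-D3(BJ)/def2-SVP in the gas phase.

I move on, and the computed value is a barrier in electronic energy above the separated molecules at PBE0-D3(BJ)/def2-TZVP//B3LYP-D3(BJ)/def2-SVP in the gas phase that comes to 5.8 kcal/mol. Here set against B3LYP-D3(BJ)/def2-SVP, PBE0-D3(BJ)/def2-TZVP//B3LYP-D3(BJ)/def2-SVP moves the barrier, counted from the separated molecules, by 0.9 kcal/mol, which counts as about the same, both in electronic energy in the gas phase. The step ends with a reaction energy of -58.2 kcal/mol in electronic energy between the separate, relaxed molecules of the two sides at PBE0-D3(BJ)/def2-TZVP//B3LYP-D3(BJ)/def2-SVP in the gas phase.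

One name remains, and it brings a barrier in electronic energy above the separated molecules at ωB97M-V/def2-TZVP//B3LYP-D3(BJ)/def2-SVP in the gas phase that comes to 13.1 kcal/mol. Its reaction energy enters as a reaction energy of -53.9 kcal/mol in electronic energy between the separate, relaxed molecules of the two sides at ωB97M-V/def2-TZVP//B3LYP-D3(BJ)/def2-SVP in the gas phase. As for its shift, set against B3LYP-D3(BJ)/def2-SVP, ωB97M-V/def2-TZVP//B3LYP-D3(BJ)/def2-SVP raises the barrier, counted from the separated molecules, by 8.1 kcal/mol, both in electronic energy in the gas phase.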